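`COC(=O)[N-:6]/[N+:2](C)=[N:4]/C.FC(F)(F)[C:8]#[CH:1]>>COC(=O)[N:6]1[N:2](C)[N:4](C)[C:8](C(F)(F)F)=[CH:1]1`

`COC(=O)[N-:6]/[N+:2](C)=[N:4]/C.C[C:8]#[CH:1]>>COC(=O)[N:6]1[N:2](C)[N:4](C)[C:8](C)=[CH:1]1`

Taken from left to right as drawn, the one reaction is a 1,3-dipolar cycloaddition of an azimine to an alkyne and so is the other.

Single change between the two: the group on C8, trifluoromethyl in the trifluoromethyl member, methyl in the methyl member. Left-hand side, in each member: two separate molecules. One is the azimine, the same in both: a chain of three nitrogens, N6, N2 and N4. N6 has a negative formal charge and bears the methoxycarbonyl group, N2 has a positive formal charge and bears a methyl group, and N4 bears a methyl group. N4-N2 is drawn as a double bond. The other molecule is the alkyne, with a triple bond C8-C1, a hydrogen on C1 and the varied group on C8. Right-hand side: one neutral molecule with a five-membered ring of N6, N2, N4, C8 and C1. For both members, N4-C8 forms and N6-C1 forms, and these two new bonds close the ring. N4-N2 drops to a single bond. C8-C1, drawn triple on the left-hand side, is drawn double on the right-hand side. The formal charges on N6 and N2 are gone. The changed group sits directly on C8 on both sides, an atom whose bonds change: on the left-hand side C8 is an alkyne carbon, on the right-hand side a ring carbon with N4 and C1 as its ring neighbours.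

Structures are not part of the comparison: reactants and products are those of B3LYP-D3(BJ)/def2-SVP, and so are the harmonic frequencies; lower means further towards the negative; at 1.0 kcal/mol or less apart, two reaction energies are too close to call; right-hand side less left-hand side, taken between the separate, relaxed molecules of the two sides: that is either member's reaction energy; neither the level nor the medium changes: each number is a reaction energy at B3LYP-D3(BJ)/def2-SVP in the gas phase; each free energy is that of ideal gases at 1 atm and 298.15 K; where two molecules become one, the free motion of two is traded for vibration in one, and the entropy so lost puts the reaction energy in free energy above the electronic one.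

In electronic energy the trifluoromethyl member shows a reaction energy of -71.1 kcal/mol, the methyl member one of -64.9 kcal/mol, so that the trifluoromethyl member lies 6.2 kcal/mol lower.

The trifluoromethyl member has a reaction energy of -53.9 kcal/mol in free energy, the methyl member one of -48.6 kcal/mol; the two differ by 5.3 kcal/mol, with the trifluoromethyl member the lower.

The methyl member's reaction energy less the trifluoromethyl member's equals the energy of an exchange on paper, in which the methyl member's reaction runs forwards and the trifluoromethyl member's backwards.

Between electronic energy and free energy the shifts in reaction energy are +17.2 kcal/mol for the trifluoromethyl member, +16.3 kcal/mol for the methyl member; that takes the difference from +6.2 kcal/mol to +5.3 kcal/mol: a change of 0.9 kcal/mol.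

For 570 pairs from 377 reactions of the class, one reaction energy shifts by 17.1 kcal/mol and a pair's difference by 0.7 kcal/mol (median sizes); in eight pairs out of ten the difference changes by 1.3 kcal/mol at most; for the 447 pairs that can be ranked in electronic energy, the ranking in free energy is the same in 418, reversed in 1 and too close to call in 28; that count includes this pair.

For a pair of the class that was not counted, carry the difference in electronic energy over unchanged; eight times out of ten the difference in free energy lies within 1.3 kcal/mol of that; the ranking is kept in 418 of 447 ranked pairs; the 0.7 kcal/mol of a difference compares with 17.1 kcal/mol for a reaction energy on its own: at least double; the accuracy of the harmonic treatment is not what these counts test.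

This pair's own difference changes by 0.9 kcal/mol between the two settings, within the rule's 1.3 kcal/mol; the ranking is the same both times: the trifluoromethyl member lies lower in electronic energy and in free energy.

How often such an estimate holds was counted on some computed cases of the class; for further cases it may hold less often.

With the geometries unchanged, a better level, ωB97M-V/def2-TZVP, gives electronic reaction energies of -68.9 kcal/mol for the trifluoromethyl member and -63.4 kcal/mol for the methyl member.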